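What happens in `C[O:3][CH:6](N)C[N:4]=[CH2:2]>>C[O:3][CH2:2][N:4]1C[CH:6]1N`, and how much does its barrier depend on the kind of calculation?

Start with what is drawn around the reacting atoms. C6 bears a methoxy group through O3, an amino group and one hydrogen, and a methylene carbon links it to N4. N4 is the nitrogen of an open-chain imine, doubly bonded to C2, a terminal methylene carbon. What changes in this step is this: a carbon-nitrogen bond forms, a carbon-oxygen bond forms, a carbon-oxygen bond breaks and a carbon-nitrogen double bond becomes a single bond; the class of this step holds steps that start from one molecule, taken from a public data set and computed anew, that share one pattern of such changes with it. In the steps of one class the same bonds change and the same ones share an atom; the members have at most 9 non-hydrogen atoms.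

Here is how those changes fall on the labelled atoms of `[CH2:2]=[N:4]C[CH:6](N)[O:3]C`. Two bonds form and one breaks. The C6-O3 bond breaks, and O3 takes up a new partner as C2-O3 forms. N4 gains C6 as a neighbour as C6-N4 forms, and C2-N4 drops to a single bond. At the saddle point the reacting atoms form a ring of four atoms: C6, O3, C2 and N4.

New in the product `C[O:3][CH2:2][N:4]1C[CH:6]1N` is an aziridine, a ring of three atoms made up of N4, C6 and the methylene carbon between them. C6 now bears N4 in place of O3, beside its amino group, and N4 bears C2, which now links it to O3 as the methylene carbon of a methoxymethyl group.

The geometries come from B3LYP-D3(BJ)/def2-SVP; the barriers, electronic energies in the gas phase, count from the minimum at the reactant end of the path. Between B3LYP-D3(BJ)/def2-SVP and ωB97M-V/def2-TZVP this step's barrier moves by +1.0 kcal/mol: from 50.9 kcal/mol to 51.9 kcal/mol. That move has a median of +0.9 kcal/mol in its class (74 steps computed alike) and runs from -3.3 kcal/mol to +3.1 kcal/mol in eight of ten: this step lies inside that span. The class's median move, +0.9 kcal/mol, is smaller than the allowance, so it is the allowance that counts; what carries over to a next step computed alike is the barrier at B3LYP-D3(BJ)/def2-SVP plus the class's median, with an allowance of 4.2 kcal/mol, as an estimate of the barrier at ωB97M-V/def2-TZVP: it held in eight of ten or more of these steps. With nothing added this step's barriers at B3LYP-D3(BJ)/def2-SVP and at ωB97M-V/def2-TZVP lie 1.0 kcal/mol apart; with the median added the sum reads 51.8 kcal/mol and misses by 0.1 kcal/mol: within the allowance. The 74 steps counted include this step.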